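The ring in which the bonds change holds five reacting atoms at the saddle point of `C[C:5]#[N+:2][O-:1].CCO[C:8]#[CH:3]>>CCO[c:8]1[o:1][n:2][c:5](C)[cH:3]1`: O1, N2 and C5 from one molecule, C3 and C8 from the other. The step drawn here, read from left to right, is a 1,3-dipolar cycloaddition of a nitrile oxide to an alkyne.

What can be read off the drawing alone? In `C[C:5]#[N+:2][O-:1]`, C5 carries the methyl group and is joined to N2, which bears the positive formal charge, and O1 bears the negative one. In `[CH:3]#[C:8]OCC`, C3 carries a hydrogen, C8 carries the ethoxy group, and a triple bond joins the two carbons. Two bonds form, C5-C3 and O1-C8, and they close the five-membered ring of `CCOc1cc(C)no1`.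

Which structures stand behind the energies? The saddle point and the minima on both sides were optimised at B3LYP-D3(BJ)/def2-SVP, and each further level here is a single point on those geometries. That leaves three questions. How high is the barrier at the level of the geometries? What is the energy of the step from one side to the other? And what do those two numbers become at other levels?

Unless something else is named, an energy here is an electronic energy at B3LYP-D3(BJ)/def2-SVP in the gas phase and a barrier is counted from the separated molecules. The calculation finds a barrier of 8.3 kcal/mol in electronic energy above the separated molecules at B3LYP-D3(BJ)/def2-SVP in the gas phase. For the step as a whole it has a -90.0 kcal/mol reaction energy in electronic energy between the separate, relaxed molecules of the two sides at B3LYP-D3(BJ)/def2-SVP in the gas phase.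

What becomes of these numbers at a different level? Begin with B3LYP/6-31G(d). That single point yields a barrier of 11.9 kcal/mol in electronic energy above the separated molecules at B3LYP/6-31G(d)//B3LYP-D3(BJ)/def2-SVP in the gas phase. Beside it stands a -89.9 kcal/mol reaction energy in electronic energy between the separate, relaxed molecules of the two sides at B3LYP/6-31G(d)//B3LYP-D3(BJ)/def2-SVP in the gas phase. How large is the shift? From B3LYP-D3(BJ)/def2-SVP to B3LYP/6-31G(d)//B3LYP-D3(BJ)/def2-SVP the barrier, counted from the separated molecules, rises by 3.6 kcal/mol; both barriers are in electronic energy in the gas phase.

What does PBE0-D3(BJ)/def2-TZVP give for the same saddle point? Its single point comes to a barrier of 10.9 kcal/mol in electronic energy above the separated molecules at PBE0-D3(BJ)/def2-TZVP//B3LYP-D3(BJ)/def2-SVP in the gas phase. The step as a whole carries a -93.9 kcal/mol reaction energy in electronic energy between the separate, relaxed molecules of the two sides at PBE0-D3(BJ)/def2-TZVP//B3LYP-D3(BJ)/def2-SVP in the gas phase. Again the shift has to be stated: from B3LYP-D3(BJ)/def2-SVP to PBE0-D3(BJ)/def2-TZVP//B3LYP-D3(BJ)/def2-SVP the barrier, counted from the separated molecules, rises by 2.6 kcal/mol; both barriers are in electronic energy in the gas phase.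

One level remains to be asked, ωB97X-D/def2-SVP. Here the saddle point stands at a barrier of 12.5 kcal/mol in electronic energy above the separated molecules at ωB97X-D/def2-SVP//B3LYP-D3(BJ)/def2-SVP in the gas phase. The two sides of the step are separated by a -95.9 kcal/mol reaction energy in electronic energy between the separate, relaxed molecules of the two sides at ωB97X-D/def2-SVP//B3LYP-D3(BJ)/def2-SVP in the gas phase. And the last shift? From B3LYP-D3(BJ)/def2-SVP to ωB97X-D/def2-SVP//B3LYP-D3(BJ)/def2-SVP the barrier, counted from the separated molecules, rises by 4.2 kcal/mol; both barriers are in electronic energy in the gas phase.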